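Notes for later, starting with the drawing. The reactant is an acyl azide, `N#C[CH2:2][C:1](=O)[N:3]=[N+:9]=[N-:4]`. Its carbonyl carbon C1 carries three things: the oxygen, the methylene carbon C2 and the azide nitrogen N3. C2 bears two hydrogens and a cyano group, and C1 stands between C2 and N3. N3 bears no hydrogen; it is bonded to C1 and to N9. N9 carries the formal plus charge and N4, at the end of the azide, the formal minus charge. N3-N9 and N9-N4 are both drawn as double bonds.

The whole step as drawn: `N#C[CH2:2][C:1](=O)[N:3]=[N+:9]=[N-:4]>>N#C[CH2:2][N:3]=[C:1]=O.[N:9]#[N:4]`.

As drawn, from left to right, this step is a Curtius rearrangement.

On the right stand two molecules, the isocyanate `N#C[CH2:2][N:3]=[C:1]=O` and dinitrogen `[N:9]#[N:4]`. Neither carries a formal charge.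

Now atom by atom. C2 starts out on C1 and ends up on N3: C2-C1 breaks and C2-N3 forms. N3 also parts from N9: N3-N9 breaks. That makes two bonds broken and one new bond, all in the same step, and the new bond joins two atoms that had C1 between them in the reactant.

Two further bonds change order and stay bonds. C1-N3 rises to a double bond, which gives the isocyanate group, with C1 double-bonded to N3 and to the oxygen. N9-N4 rises to a triple bond, and this pair of atoms leaves as dinitrogen.

The rest of the molecule stays as it is. The cyano group and the two hydrogens remain on C2, and the oxygen remains on C1. The unit that shifts from C1 to N3 is therefore the whole cyanomethyl group, C2 with everything on it. In the product, C2 has N3 as its neighbour where it had C1. N3 has C2 where it had N9, and it keeps C1. C1 ends with N3 and the oxygen as its only neighbours. The reacting atoms are five in all: C1, C2, N3, N9 and N4, with the cyano group on C2 and the oxygen on C1.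

Energies are electronic, at B3LYP-D3(BJ)/def2-SVP in the gas phase, counted from the minimum at the reactant end of the path; how far a bond has come means the share made of its change in Wiberg bond order between the path's two ends. The step has a barrier of 37.4 kcal/mol and a reaction energy of -44.3 kcal/mol. The saddle point has C2-N3 at 2.16 Å (bond order 0.18), C2-C1 at 1.64 Å (bond order 0.71) and N3-N9 at 1.84 Å (bond order 0.44). The 165 steps of its class, computed alike, have a median of 35% for how far the three forming and breaking bonds have come at the saddle point, and eight of ten lie between 33% and 36%; here it is 37% on the mean: this step lies at the upper edge of that span, within a point of its end. Up to a reaction energy of -47.7 kcal/mol, their median, these steps make up the more downhill half, with saddle points at a median of 35%; the other half at 35%: within a point of each other: in this class the two halves do not part; this step is of the less downhill half. Beside two other classes computed alike, from the most downhill on, each with its median reaction energy and the median of how far the bonds have come at its saddle points: this step's class, 165 steps: -47.7 kcal/mol, 35%; a Wolff rearrangement, 90 steps: -23.2 kcal/mol, 40%; a cheletropic loss of sulfur dioxide from a 3-sulfolene to a diene, 408 steps: +1.1 kcal/mol, 54%. Eight of ten or more of the steps of this step's class keep within 2 points of its median; allow for as much on a next step of the class. On the same geometries the more reliable ωB97M-V/def2-TZVP gives this step a barrier of 28.8 kcal/mol. For steps of this kind ωB97M-V/def2-TZVP puts the reaction energy about 8 kcal/mol lower than B3LYP-D3(BJ)/def2-SVP does, which would make it about -52 kcal/mol for this step. At ωB97M-V/def2-TZVP the median reaction energy for this step's class would be about -56 kcal/mol in place of -47.7 kcal/mol. At ωB97M-V/def2-TZVP the median reaction energy for the Wolff rearrangement would be about -33 kcal/mol in place of -23.2 kcal/mol. At ωB97M-V/def2-TZVP the median reaction energy for the cheletropic loss of sulfur dioxide from a 3-sulfolene to a diene would be about +14 kcal/mol in place of +1.1 kcal/mol.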